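The bonds to be made in `[F:1][C:6][F:2].CC(C)(c1cc(F)cc(F)c1)[C:8]#[CH:9]>>CC(C)(c1cc(F)cc(F)c1)[C:8]1=[CH:9][C@:6]1([F:1])[F:2]` are C6-C9 and C6-C8, and no bond on the drawing has to break outright. As drawn, from left to right, this step is an addition of a singlet carbene to an alkyne (a cyclopropene forms). C6 comes in as the carbon of difluorocarbene, drawn with two bonds, to F1 and to F2, and with no formal charge. The other molecule is a terminal alkyne. Its triple bond joins C8 and C9. C9 is the end of the chain and carries one hydrogen. C8 is bonded to a carbon that bears two methyl groups and a benzene ring, and that carbon has no hydrogen of its own. The benzene ring has two fluorine atoms, each meta to the point of attachment. On the product side, C6 is bonded to both alkyne carbons, and C6, C8 and C9 make up a three-membered ring. C8-C9, a triple bond on the left of the arrow, is a double bond on the right, inside that ring. C6 has four bonds in the product, two to carbon and two to fluorine, and it is the one saturated ring atom. The structures are the gas-phase ones throughout, and a solvent model is laid on them in single-point calculations; the zero of every barrier is the separated molecules; every barrier here is an electronic energy at B3LYP-D3(BJ)/def2-SVP. In the gas phase this step's barrier is 5.8 kcal/mol; in a conductor-like polarizable continuum model of acetonitrile it is 7.0 kcal/mol, and the shift is +1.2 kcal/mol. Across the 101 steps counted in this class, the median of the shifts is +1.3 kcal/mol, and +0.9 kcal/mol to +1.7 kcal/mol is the span of eight in ten; this step is one of the counted; it lies within that span. Should a further step of the class come up, add 1.3 kcal/mol to the value in the gas phase, and the result estimates that step's barrier in the conductor-like model of acetonitrile, the margin being 0.4 kcal/mol (so far does the span reach from its median); the margin tells how well the one medium's barrier can stand in for the other's, nothing on the continuum model's accuracy. On the present step 5.8 kcal/mol plus 1.3 kcal/mol comes out at 7.1 kcal/mol, beside 7.0 kcal/mol computed in the conductor-like model of acetonitrile; the two lie 0.1 kcal/mol apart, inside the margin; without the 1.3 kcal/mol of the rule the gap is 1.2 kcal/mol.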